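Question: for the step `[H]/N=[C:4](/C)[NH2:9].N/[CH:5]=[CH:1]/O>>[H]/N=[C:4](/C)[CH:1](O)[CH:5](N)[NH2:9]`, how far apart do its barriers from two kinds of calculation lie, and what allowance does a next step of its class need?

The steps of one class all share one pattern of changing bonds between the same elements; in this step a carbon-carbon bond forms, a carbon-nitrogen bond forms, a carbon-nitrogen bond breaks and a carbon-carbon double bond becomes a single bond; the members are steps that start from two molecules, taken from a public data set and computed anew. Of a structure only the changing bonds, and which of them have an atom in common, decide on membership; 10 non-hydrogen atoms is the largest member's size.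

The bonds to be made are C4-C1 and N9-C5, the bond to be broken is C4-N9, and C1-C5 drops to a single bond. One reactant is acetamidine: its central carbon C4 carries a methyl group, a doubly bonded imine nitrogen with one hydrogen, and the amino nitrogen N9 with two hydrogens. The other reactant is a two-carbon alkene with a substituent at each end of its double bond: C5 carries an amino group and one hydrogen, and C1 carries a hydroxyl group and one hydrogen. At the saddle point the reacting atoms C4, C1, C5 and N9 form a ring of four atoms. The product has C1 and C5 between C4 and N9: C4 now bears C1 in the place of N9, C1 is a saturated carbon bearing the hydroxyl group, and C5 is a saturated carbon bearing two amino groups, its original one and N9.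

Gas phase, electronic energies, barriers from the separated molecules; the geometries come from B3LYP-D3(BJ)/def2-SVP. 56.6 kcal/mol at B3LYP/def2-SVP, 49.6 kcal/mol at B3LYP-D3(BJ)/def2-SVP: this step's barrier moves by -7.0 kcal/mol between the two. For that change the class's median is -7.1 kcal/mol over 217 steps computed alike; eight of ten lie between -9.3 kcal/mol and -5.9 kcal/mol; this step lies inside that span. For a next step computed alike expect the barrier at B3LYP-D3(BJ)/def2-SVP within 2.2 kcal/mol of its barrier at B3LYP/def2-SVP plus the class's median: the sum lay that near in eight of ten or more of the steps counted. Left as it stands, this step's 56.6 kcal/mol at B3LYP/def2-SVP lies 7.0 kcal/mol from its barrier at B3LYP-D3(BJ)/def2-SVP; once the median is added the distance is 0.1 kcal/mol (the sum: 49.5 kcal/mol): within the allowance. The 217 steps counted include this step.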